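`CCOC(=O)[C@@H]1[C@@H](C)[C@:4]2(C)[N:7]=[CH:3][C@H:6]1[N:8]=[N:1]2`

C4 is a bridgehead carbon that carries a methyl group and is bonded to N1 and N7. Its neighbour in the carbon bridge is a ring carbon bearing a second methyl group and one hydrogen. C6, the other bridgehead, carries one hydrogen and is bonded to N8 and C3; its neighbour in the carbon bridge bears the ethyl ester group. C3 carries one hydrogen and stands between C6 and N7, with a double bond to N7. N1 and N8 are joined by a double bond as well. Three bridges of two atoms each link the two bridgehead carbons: one of two nitrogens, one of a nitrogen and a carbon, one of two carbons.

The reaction as drawn is `CCOC(=O)[C@@H]1[C@@H](C)[C@:4]2(C)[N:7]=[CH:3][C@H:6]1[N:8]=[N:1]2>>CCOC(=O)[C@@H]1[C@@H](C)[C:4](C)=[N:7][CH:3]=[CH:6]1.[N:8]#[N:1]`. The step drawn here, read from left to right, is a retro-Diels-Alder loss of dinitrogen from the bridged adduct of an azine and an alkene or allene. Two bonds break, C4-N1 and N8-C6, and N8 and N1 leave as `N#N`. In what remains, C4-N7 rises to a double bond, C6-C3 rises to a double bond, and C3-N7 drops to a single bond. The organic product, `CCOC(=O)[C@H]1[CH:6]=[CH:3][N:7]=[C:4](C)[C@@H]1C`, has a six-membered ring with one nitrogen atom, and it keeps both methyl groups and the ester group. The methyl-bearing ring carbon stays bonded to C4, and the ester-bearing carbon stays bonded to C6.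

The path of this step can now be followed from the reactant end. For the energies along it, the level is B3LYP-D3(BJ)/def2-SVP in the gas phase, the energies are given in electronic energy and a barrier is counted from the minimum at the reactant end of the path, unless something else is named. The bond orders are of Wiberg's kind, in the IAO basis. Where does the transition state lie? The transition state lies at 26% of the stretch of the path in which the bonds change. The bonds to look at on the climb are C4-N1 and N8-C6: 24% into the stretch of the path in which the bonds change, the electronic energy at B3LYP-D3(BJ)/def2-SVP in the gas phase stands at 6.7 kcal/mol above the minimum at the reactant end of the path; C4-N1 is 1.79 Å long (bond order 0.60), N8-C6 is 1.82 Å long (0.60). The calculation finds a barrier of 6.7 kcal/mol in electronic energy above the minimum at the reactant end of the path at B3LYP-D3(BJ)/def2-SVP in the gas phase. Beside it stands a barrier of 10.0 kcal/mol in electronic energy above the minimum at the reactant end of the path at ωB97M-V/def2-TZVP//B3LYP-D3(BJ)/def2-SVP in the gas phase. Do C4-N1 and N8-C6 change together or one after the other? Along the path N8-C6 and C4-N1 change together. N8-C6 reaches half of its change at 33% of the stretch of the path in which the bonds change, and C4-N1 reaches half of its change at 34% of that stretch. The eye then goes back to C4-N1 and N8-C6: 75% into the stretch of the path in which the bonds change, the electronic energy at B3LYP-D3(BJ)/def2-SVP in the gas phase stands at 14.0 kcal/mol below the minimum at the reactant end of the path; C4-N1 is 2.28 Å long (bond order 0.10), N8-C6 is 2.32 Å long (0.11). At 75% of that stretch the path is not yet at its end: the energy there lies 20.3 kcal/mol above the minimum at the product end of the path. The step carries a -34.3 kcal/mol reaction energy in electronic energy between the minima at the two ends of the path at B3LYP-D3(BJ)/def2-SVP in the gas phase.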